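What does it cost to bond a ring carbon of the pyrrole to the substrate, and how far has that bond come at the transition state? The step as drawn is `c1(ccc(/[C:1](=[NH+:9]/c2n[nH]c(N)c2/N=N/c2[n+]([O-])cccc2)C)cc1)F.[cH:7]1[c:6](C)[nH:4]cc1.O(c1ccccc1)P(=O)(Oc1ccccc1)[O-]>>c1[n+]([O-])c(/N=N/c2c([nH]nc2[NH:9][C@:1](C)([C@@H:7]2[C:6](=[NH+:4]C=C2)C)c2ccc(cc2)F)N)ccc1.c1c(cccc1)OP([O-])(Oc1ccccc1)=O`. The drawing shows an addition of an indole or pyrrole to an iminium ion, with a phosphate beside both.

Read from the structures, one bond forms, C1-C7, and none breaks. C1 carries a methyl group and a fluorophenyl group, and it is doubly bonded to N9, which holds the formal positive charge in the substrate. C7 is a ring carbon bearing one hydrogen. Its neighbour C6 carries the ring's methyl group and is bonded to the ring nitrogen N4. In the product, C1-N9 and C7-C6 are single bonds, C6-N4 is a double bond, and the formal positive charge stands on N4. The diphenyl phosphate appears unchanged on both sides.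

How long is C1-C7 at the saddle, and how far have the other bonds changed there? Throughout, the bond orders are Wiberg's, by GFN2-xTB. The optimised saddle point shows C1-C7 at 2.18 Å at the saddle, with a bond order of 0.32 for C1-C7. The three other bonds in question show a bond order of 1.28 for C1-N9, a bond order of 1.27 for C7-C6 and a bond order of 1.39 for C6-N4. For comparison, the new bond in the product has C1-C7 measuring 1.59 Å at the product end of the path.

Now the energies. One convention applies: barriers start from the minimum at the start of the path, as gas-phase electronic energy, unless noted; in that minimum the molecules lie together as one complex. The source of both geometries and energies is a neural network potential named OrbMol v2. How high is the saddle point? The computation yields a barrier of 19.0 kcal/mol. And where does the step end? The computed step carries a reaction energy that comes to 9.3 kcal/mol from the first minimum to the last, where the products stay together as an ion pair. The path began from one starting conformer. The potential was trained to match ωB97M-V/def2-TZVPD. A correction fitted to DFT on similar steps raised the energy of the saddle point by four tenths of a kcal/mol.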